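The 4-methylphenyl member: `Cc1ccc([N:4]=[N+:2]=[N-:1])cc1.COC[CH:6]=[CH2:5]>>COC[C@H:6]1[N:4](c2ccc(C)cc2)[N:2]=[N:1][CH2:5]1`

The tert-butyl member: `CC(C)(C)[N:4]=[N+:2]=[N-:1].COC[CH:6]=[CH2:5]>>COC[C@H:6]1[N:4](C(C)(C)C)[N:2]=[N:1][CH2:5]1`

Taken from left to right as drawn, the one reaction is a 1,3-dipolar cycloaddition of an azide to an alkene and so is the other.

One change separates the two structures: the group on N4 is 4-methylphenyl in the 4-methylphenyl member and tert-butyl in the tert-butyl member. Left-hand side, each member: two separate molecules. One is the organic azide, a chain of three nitrogens running N4, N2, N1, drawn with a positive formal charge on N2 and a negative one on N1. The other is the alkene, with its double bond between C6 and C5 and a methoxymethyl group on C6; C5 is a bare methylene end. Right-hand side, each member: one molecule holding a five-membered ring, N4, N2, N1, C5, C6 in turn, drawn with no formal charges. New on the right are two bonds, N4-C6 and N1-C5, and these close the ring. N4-N2 drops to a single bond, and C6-C5 drops to a single bond. No bond is drawn as broken. On each side the changed group sits directly on N4, one of the atoms whose bonds change: on the left N4 is an end atom of the azide chain, on the right a ring atom bonded to N2 and C6. The point of attachment is a ring carbon in the 4-methylphenyl member and the quaternary carbon in the tert-butyl member.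

Right-hand side less left-hand side, taken between the separate, relaxed molecules of the two sides: that is either member's reaction energy; structures are not part of the comparison: reactants and products are those of B3LYP-D3(BJ)/def2-SVP, and so are the harmonic frequencies; two reaction energies within 1.0 kcal/mol of each other are too close to call; otherwise the more negative one is named as the lower; the reaction energies compared come from the single level B3LYP-D3(BJ)/def2-SVP, for the gas phase; in the free energies the temperature is 298.15 K and each molecule is an ideal gas at 1 atm; two molecules end as one in both reactions: translation and rotation are given up for vibration, a loss of entropy that the free energy counts and the electronic energy does not.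

In electronic energy the 4-methylphenyl member shows a reaction energy of -29.4 kcal/mol, the tert-butyl member one of -28.1 kcal/mol; the two differ by 1.3 kcal/mol, with the 4-methylphenyl member the lower.

Taken in free energy, the reaction energy is -11.9 kcal/mol in the 4-methylphenyl member's case and -9.4 kcal/mol in the tert-butyl member's; the 4-methylphenyl member's reaction energy is the lower of the two, by 2.5 kcal/mol.

The tert-butyl member's reaction energy less the 4-methylphenyl member's equals the energy of an exchange on paper, in which the tert-butyl member's reaction runs forwards and the 4-methylphenyl member's backwards.

The 4-methylphenyl member's reaction energy shifts by +17.5 kcal/mol between electronic energy and free energy; the tert-butyl member's shifts by +18.7 kcal/mol: the difference goes from +1.3 kcal/mol to +2.5 kcal/mol, a change of 1.2 kcal/mol.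

For this class the count runs over 490 pairs, which draw on 505 reactions: the median shift of a reaction energy is 17.6 kcal/mol in size, the median change of a difference 0.4 kcal/mol; eight in ten differences change by 0.7 kcal/mol or less; a lower member is named in electronic energy in 350 pairs; in free energy that member stays lower in 320, gives way in 1, and the call is too close in 29; this pair is part of that count.

If a further pair from the class is to be judged, estimate the difference in free energy by the one in electronic energy; eight times out of ten the two lie within 0.7 kcal/mol; the ranking is kept in 320 of 350 ranked pairs; for a single reaction energy the median shift is 17.6 kcal/mol, two times the difference's 0.4 kcal/mol or more; whether the harmonic treatment is right in itself, these counts do not say.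

Held against that rule, this pair's difference changes by 1.2 kcal/mol, outside the rule's 0.7 kcal/mol; the 4-methylphenyl member stays the lower member, in electronic energy and in free energy.

How often such an estimate holds was counted on some computed cases of the class; for further cases it may hold less often.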